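`C[C:8]1=[C:4](c2ccccn2)[CH2:3][CH:7]=[CH:9][CH2:6]1`

Next to the reacting carbon C3 stands C4, which bears a pyridyl group, and next to the reacting carbon C6 stands C8, which bears a methyl group: `C[C:8]1=[C:4](c2ccccn2)[CH2:3][CH:7]=[CH:9][CH2:6]1>>C[c:8]1[c:4](-c2ccccn2)[cH:3][cH:7][cH:9][cH:6]1.[H][H]`. As drawn, from left to right, this step is a loss of dihydrogen from a cyclohexa-1,4-diene to an arene. The ring of the starting material holds six carbon atoms. C3 and C6 are linked through C4 and C8 on one side and through C7 and C9 on the other. H3 sits on C3 and H6 sits on C6. The bonds H3-C3 and C6-H6 break, and H3-H6 forms.

From the structures one would expect both hydrogens to leave in a single transition state. The forecaster reasoned that the methyl and pyridyl groups would hardly disturb the transfer of the hydrogens. It reasoned that the barrier should stay close to that of the unsubstituted ring. The forecaster expected the loss to be slow because two bonds to hydrogen, which it mistook for strong ones although they are doubly allylic and weak for C-H bonds, would have to be largely broken before the new arene paid back the cost. The forecaster judged that breaking H3-C3 and C6-H6 and forming H3-H6 would be costly and that forming the arene would compensate. It concluded that conjugation of the pyridyl ring with the new benzene ring should tip the balance slightly downhill.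

How high is the climb to the saddle point? What follows is electronic energy at ωB97M-V/def2-TZVP on geometries from B3LYP-D3(BJ)/def2-SVP in the gas phase wherever nothing else is named, with each barrier counted from the reactant at its lowest located minimum. The calculation gives a barrier in electronic energy above the reactant at its lowest located minimum at ωB97M-V/def2-TZVP//B3LYP-D3(BJ)/def2-SVP in the gas phase that comes to 48.8 kcal/mol. The blind forecast of 44.0 kcal/mol for the barrier in electronic energy above the reactant at its lowest located minimum at ωB97M-V/def2-TZVP//B3LYP-D3(BJ)/def2-SVP in the gas phase lies 4.8 kcal/mol under the calculated value.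

Other levels on the same structures come next. With the saddle point and the minima on both sides kept as optimised at B3LYP-D3(BJ)/def2-SVP, the barrier in electronic energy above the reactant at its lowest located minimum in the gas phase comes to 44.7 kcal/mol at B3LYP-D3(BJ)/def2-SVP, 49.5 kcal/mol at M06-2X/6-311+G(d,p), 44.9 kcal/mol at PBE0-D3(BJ)/def2-SVP, 50.0 kcal/mol at ωB97X-D/def2-SVP and 48.8 kcal/mol at ωB97M-V/def2-TZVP. Taking the level of the geometries as the reference, in electronic energy in the gas phase, the change from B3LYP-D3(BJ)/def2-SVP to M06-2X/6-311+G(d,p)//B3LYP-D3(BJ)/def2-SVP raises the barrier, counted from the reactant at its lowest located minimum, by 4.8 kcal/mol. In a second comparison, in electronic energy in the gas phase, the change from B3LYP-D3(BJ)/def2-SVP to ωB97X-D/def2-SVP//B3LYP-D3(BJ)/def2-SVP raises the barrier, counted from the reactant at its lowest located minimum, by 5.3 kcal/mol. In a third comparison, in electronic energy in the gas phase, the change from B3LYP-D3(BJ)/def2-SVP to PBE0-D3(BJ)/def2-SVP//B3LYP-D3(BJ)/def2-SVP moves the barrier, counted from the reactant at its lowest located minimum, by 0.2 kcal/mol, which counts as about the same.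

The question left open is where the step leads. The step ends with a reaction energy in electronic energy between the minima at the two ends of the path at ωB97M-V/def2-TZVP//B3LYP-D3(BJ)/def2-SVP in the gas phase that comes to 1.2 kcal/mol. Beside this stands a reaction energy in electronic energy between the minima at the two ends of the path at B3LYP-D3(BJ)/def2-SVP in the gas phase that comes to -2.5 kcal/mol. The last figure is a reaction energy in electronic energy between the separate, relaxed molecules of the two sides at ωB97M-V/def2-TZVP//B3LYP-D3(BJ)/def2-SVP in the gas phase that comes to 1.8 kcal/mol. The blind forecast of -2.0 kcal/mol for the reaction energy in electronic energy between the separate, relaxed molecules of the two sides at ωB97M-V/def2-TZVP//B3LYP-D3(BJ)/def2-SVP in the gas phase lies 3.8 kcal/mol under the calculated value.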